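The 3-methoxyphenyl member is drawn as `[CH3:6][OH:4].COc1cccc(C[CH:8]=[O:2])c1>>[CH2:6]=[O:4].COc1cccc(C[CH2:8][OH:2])c1`, and the 4-cyanophenyl member as `[CH3:6][OH:4].N#Cc1ccc(C[CH:8]=[O:2])cc1>>[CH2:6]=[O:4].N#Cc1ccc(C[CH2:8][OH:2])cc1`.

The two reactions drawn here belong to one class: read from left to right, each is an uncatalysed transfer of two hydrogens from an alcohol to a carbonyl group.

In both reactions the alcohol is methanol, `[CH3:6][OH:4]`, and the carbonyl partner is an aldehyde with carbon C8 and oxygen O2 at its reacting end. Methanol supplies H6 from its carbon C6 and H4 from its oxygen O4. H6-C8 forms and H4-O2 forms; H6-C6 breaks and O4-H4 breaks. C6-O4 rises to a double bond, and C8-O2 drops to a single bond. The aldehyde of the 3-methoxyphenyl member is `COc1cccc(C[CH:8]=[O:2])c1`, that of the 4-cyanophenyl member `N#Cc1ccc(C[CH:8]=[O:2])cc1`. Each carries a benzene ring joined to C8 through one methylene carbon. The change lies on that ring: the 3-methoxyphenyl member has a methoxy group meta to the methylene-bearing ring carbon, and the 4-cyanophenyl member has a cyano group para to it. In neither member does this group stand on an atom whose bonds change, or next to one; the methylene carbon and the ring carbons lie between it and C8. Methanol becomes formaldehyde, `C=O`, in both reactions. The aldehyde becomes the primary alcohol `COc1cccc(CCO)c1` in the 3-methoxyphenyl member and `N#Cc1ccc(CCO)cc1` in the 4-cyanophenyl member.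

All barriers here are electronic energies from one level, B3LYP-D3(BJ)/def2-SVP; the geometries come from the gas phase for both media; no lower barrier is named where the two lie within 1.0 kcal/mol; a barrier means, for both members, the height above the separated molecules. In the gas phase the barrier is 21.3 kcal/mol for the 3-methoxyphenyl member and 19.7 kcal/mol for the 4-cyanophenyl member; the gap is 1.6 kcal/mol, and the lower barrier is the 4-cyanophenyl member's. The 3-methoxyphenyl member comes to a barrier of 22.4 kcal/mol in a conductor-like polarizable continuum model of toluene, the 4-cyanophenyl member to one of 21.5 kcal/mol: the two lie 0.9 kcal/mol apart, too close to call. From the gas phase to the conductor-like model of toluene the 3-methoxyphenyl member's barrier moves by +1.1 kcal/mol and the 4-cyanophenyl member's by +1.8 kcal/mol; the 4-cyanophenyl member's barrier less the 3-methoxyphenyl member's makes a gap of -1.6 kcal/mol before the change and of -0.9 kcal/mol after, a move of 0.7 kcal/mol. Among 250 counted pairs that 226 reactions of the class form, a single barrier moves by a median of 1.4 kcal/mol, the gap of a pair by a median of 0.2 kcal/mol, signs left aside; eight of ten gaps stay within 0.5 kcal/mol; 136 of the pairs have a gap that is called in the gas phase: in the conductor-like model of toluene the order is kept in 121 of these, turned round in none and too close to call in 15; this pair is one of those counted. If a further pair of this class is in question, take the gap in the gas phase as the estimate of the gap in the conductor-like model of toluene, usually to within 0.5 kcal/mol; against a gap's 0.2 kcal/mol, a barrier's own median move is 1.4 kcal/mol: twice as much or more; the 0.5 kcal/mol comes from the spread of the gaps' moves and says nothing of the error of the continuum model. Here the gap moves by 0.7 kcal/mol, which is beyond the allowance of 0.5 kcal/mol; the pair's order, called in the gas phase, comes too close to call in the conductor-like model of toluene.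

How often such an estimate holds was counted on some computed cases of the class; for further cases it may hold less often.

On the same geometries the more reliable ωB97M-V/def2-TZVP gives gas-phase barriers of 30.0 kcal/mol for the 3-methoxyphenyl member and 29.3 kcal/mol for the 4-cyanophenyl member.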